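Start with what sits on the reacting atoms in `O=[C:7]=[CH:6]Cl.CC(C)(C)[CH:3]=[O:2]>>CC(C)(C)[C@H:3]1[C@H:6](Cl)[C:7](=O)[O:2]1`. One partner is chloroketene, `O=[C:7]=[CH:6]Cl`. Its middle carbon, C7, has two double bonds, one to its own outer oxygen and one to C6, and C6 carries one chlorine and one hydrogen. The other partner is pivaldehyde, `CC(C)(C)[CH:3]=[O:2]`. Its aldehyde carbon, C3, carries one hydrogen and a tert-butyl group, a carbon with three methyl groups on it, and its double bond runs to the aldehyde oxygen, O2.

Now read across to the product, `CC(C)(C)[C@@H:3]1[O:2][C:7](=O)[C@H:6]1Cl`. Every atom of both partners is still there, so this is a plain addition with nothing lost. C6-C3 is a new bond, joining the chlorine-bearing carbon to the aldehyde carbon. C7-O2 is a new bond as well, joining the middle ketene carbon to the aldehyde oxygen. Follow the atoms around the product and they run C3, C6, C7, O2 and back to C3: a four-membered lactone. C7 keeps its outer oxygen as the lactone carbonyl. The chlorine stays on C6 and the tert-butyl group stays on C3, so these two groups end up on neighbouring ring carbons. Both C3 and C6 are stereocentres as drawn. What remains to ask is how high the barrier to this addition stands.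

No structure was relaxed in a solvent: each number there rests on single points at the gas-phase geometries and is set against the gas phase; energies are electronic, at B3LYP-D3(BJ)/def2-SVP, the barrier counted from the complex of the two partners; 0.5 kcal/mol or less counts as about the same. The calculation gives this addition a barrier of 19.5 kcal/mol in the gas phase. The conductor-like model lowers the barrier by 2.8 kcal/mol in acetonitrile and lowers it by 1.4 kcal/mol in toluene. SMD lowers the barrier by 3.6 kcal/mol in acetonitrile and lowers it by 1.8 kcal/mol in toluene. Between the conductor-like model and SMD the barrier differs most for acetonitrile: by 0.8 kcal/mol, SMD's being the lower. The charges are IAO charges. The labelled atoms are C3, the aldehyde carbon, O2, the aldehyde oxygen, C6, the ketene carbon bearing the chlorine, and C7, the middle ketene carbon; at these atoms C6-C3 and C7-O2 form, while C6-C7 and C3-O2 each drop to a single bond. Signs aside, the labelled atoms bear about as much charge at the transition state as at the reactant end of the path. Of every 100 steps computed alike whose labelled atoms bear about as much charge, signs aside, at the transition state, acetonitrile in the conductor-like model lowers the barrier in 51, leaves it about the same in 33 and raises it in 16: this step is one of the 51 with the lower barrier; in SMD acetonitrile lowers this step's barrier.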